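A: Here is the problem. Take the step `O=[C:3](/[C:1](O)=[CH:4]\O)[CH2:5]O>>O=[C:3]=[C:1](O)[C@@H:4](O)[CH2:5]O`, written with labels on the four carbons that react. How high is the barrier, and where does the saddle point stand between the two sides? Barriers are counted from the reactant as the data set optimised it on its own; unless something else is named they are given in electronic energy, in the gas phase, at B3LYP-D3/TZVP. The energies are the RGD1 data set's own, at B3LYP-D3/TZVP; the set assigned the saddle point to this reaction with a trained classifier and reports no path followed from it at a DFT level; bond orders and charges are ours, at B3LYP-D3(BJ)/def2-SVP on the data set's geometries.

B: Read the structures to me before any number.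

A: In the reactant C3 is a ketone carbon. It carries the hydroxymethyl carbon C5 on one side and C1 on the other. C1 bears a hydroxyl group and is drawn with a double bond to C4, which bears a hydroxyl group and a hydrogen. In the product C5 is bonded to C4, and C3 has only its oxygen and C1 as neighbours.

B: Then which bonds change?

A: C5-C3 breaks and C5-C4 forms. C3-C1 rises to a double bond, which leaves a ketene unit in the product. C1-C4 drops to a single bond, and C4 is a stereocentre in the product.

B: So the hydroxymethyl group is handed from one end of a three-carbon chain to the other. What ring do the reacting atoms make?

A: C5, C3, C1 and C4 close a ring of four atoms at the transition state.

B: How does C5 hang between its two partners there?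

A: The geometry shows lengths of 2.25 Å for C5-C4 and 2.17 Å for C5-C3 at the transition state. One convention is needed here: bond orders are Wiberg bond orders in the IAO basis and charges are IAO charges, at B3LYP-D3(BJ)/def2-SVP on the data set's geometries. The calculation gives C5-C3 with a bond order of 0.36 at the transition state and C5-C4 with a bond order of 0.34.

B: And how far has each come?

A: As shares of the change, C5-C3 stands at 63% of its change in bond order, and C5-C4 stands at 35% of its change in bond order.

B: What of the chain underneath?

A: The calculation gives C3-C1 with a bond order of 1.46 and C1-C4 with a bond order of 1.15.

B: Where does that place the saddle point?

A: By the calculation, on average the two forming and breaking bonds stand at 49% of their change in bond order, and the saddle point is central.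

B: Now the height. What does it cost to hold C5 between two carbons like this?

A: The calculation gives a barrier of 75.1 kcal/mol in electronic energy at B3LYP-D3/TZVP in the gas phase (above the reactant as the data set optimised it on its own).

B: And the balance between enol ketone and ketene?

A: The calculation gives a reaction energy of 18.0 kcal/mol in electronic energy at B3LYP-D3/TZVP in the gas phase (between the molecules of the two sides, each as the data set optimised it on its own).

B: The way back, then?

A: For the back reaction the calculation gives a reverse barrier of 57.1 kcal/mol in electronic energy at B3LYP-D3/TZVP in the gas phase (above the product as the data set optimised it on its own).

Answer: a barrier of 75.1 kcal/mol in electronic energy at B3LYP-D3/TZVP in the gas phase (above the reactant as the data set optimised it on its own); a central transition state.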